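The groups on and next to the reacting atoms can be read straight from the drawing: `COC(=O)[C:10]1=[CH:3][C@@H:9]2[C:2](=O)[O:11][C@H:8]1[C:1](C(F)(F)F)=[C:5]2C>>COC(=O)[c:10]1[cH:3][cH:9][c:5](C)[c:1](C(F)(F)F)[cH:8]1.O=[C:2]=[O:11]`. The two bridgehead carbons, C8 and C9, each carry one hydrogen. C9 is bonded to the lactone carbonyl carbon C2 and C8 to the lactone oxygen O11, and C2, joined to O11, carries a second, doubly bonded oxygen. Next to C8 stand C10, which bears the methyl ester group, and C1, which bears the trifluoromethyl group. Next to C9 stand C3, which bears one hydrogen, and C5, which bears a methyl group. C3 and C10 are joined by a double bond, as are C5 and C1. As drawn, from left to right, this step is a retro-Diels-Alder loss of carbon dioxide from the bicyclic adduct of a 2-pyrone and an alkyne.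

The reactant holds three bridges between C8 and C9, each of two atoms: C10 and C3, C1 and C5, O11 and C2. Each pair of bridges closes a six-membered ring, three rings in all, and the carbocycle among them runs C8, C10, C3, C9, C5, C1. Between reactant and products two bonds break, C9-C2 and C8-O11, and the drawing marks none as forming. These two bonds tie the bridge of C2 and O11 to the carbocycle. That bridge, with the carbonyl oxygen on C2, is what leaves, as the carbon dioxide `O=[C:2]=[O:11]`. O11-C2 rises to a double bond. The six carbons of the carbocycle stay joined in the same sequence and become the benzene ring of `COC(=O)[c:10]1[cH:3][cH:9][c:5](C)[c:1](C(F)(F)F)[cH:8]1`. In the reactant C3-C10 and C5-C1 are drawn double, and C9-C3, C9-C5, C10-C8 and C8-C1 single; in the product these six bonds are drawn as alike ring bonds. Every substituent stays on its atom. In the product C10, with the ester group, and C5, with the methyl group, stand opposite each other across the ring. C1, with the trifluoromethyl group, stands beside C5, and C8, which keeps its hydrogen, lies between C1 and C10.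

At B3LYP-D3(BJ)/def2-SVP in the gas phase: electronic energies, counted from the minimum at the reactant end of the path; a bond's progress is the share made of its change in Wiberg bond order between the path's two ends. The barrier comes to 14.9 kcal/mol, the reaction energy to -51.9 kcal/mol. The saddle point has C9-C2 at 1.78 Å (bond order 0.62) and C8-O11 at 1.90 Å (bond order 0.46). 40%: so far, on the mean, the two breaking bonds have come at the saddle point; over 372 steps of the class, computed alike, the median is 39%, and the middle eight tenths run from 36% to 41%: this step lies at the upper edge of that span, within a point of its end. Cut in two at their median reaction energy, -53.4 kcal/mol, these steps stand so: the more downhill half has its saddle points at a median of 39%, the other half at 39%: within a point of each other: in this class the two halves do not part; this step is of the less downhill half. Three classes computed alike, in the order of their median reaction energies, each with that median and with the median of how far the bonds have come at its saddle points: this step's own class, 372 steps: -53.4 kcal/mol, 39%; 210 steps of the kind an electrocyclic ring opening of a cyclobutene: -9.5 kcal/mol, 45%; 133 steps of the kind an uncatalysed transfer of two hydrogens from an alcohol to a carbonyl group: +6.0 kcal/mol, 51%. Of every 100 steps of this step's class 0 have the bond in C9-C2's place further along at the saddle point, 83 the one in C8-O11's place, and in 17 the two are level or no call can be made; in this step C8-O11 is the further along. Eight of ten or more of the steps of this step's class keep within 3 points of its median; allow for as much on a next step of the class.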